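The forecaster in this case could see the drawn structures, the bonds that change and what was asked of it; no number of the calculation was open to it, neither an energy nor a length. What it saw is this reaction: `COc1c(cc2c(ncnc2c1)Nc1[n:4][n:3]c2ccccc2n1)OC.[CH3:1][Cl:2]>>c1nc(Nc2[n:4][n+:3](c3c(cccc3)n2)[CH3:1])c2c(cc(OC)c(c2)OC)n1.[Cl-:2]`. The drawing shows a displacement of halide from an alkyl halide by the ring nitrogen of a pyridine-type ring.

The substrate carries two methoxy groups on a fused bicyclic core. An amino bridge links that core to a second fused system, a benzene ring joined to a six-membered ring with three nitrogen atoms. In that ring N3 is bonded to N4 and to a carbon of the benzene ring, and N4 is bonded to the carbon that bears the amino bridge. Two bonds change as drawn: N3-C1 forms and C1-Cl2 breaks. In the product N3 carries the methyl group and a formal positive charge, and chloride is the anion.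

From these drawings the forecaster reasoned that N3 would be a poor nucleophile. It reasoned that the other two ring nitrogens would withdraw density from N3. The forecaster reasoned that nothing around the molecules would ease the separating charges. The forecaster expected the amino group to donate some density into the ring. It thought that the large ring system would spread the positive charge. The forecaster judged that this help would roughly offset the weak nucleophile, and it inferred its barrier from that balance. For the geometry the forecaster pictured a late transition state with much of the charge separation in place. It expected C1-Cl2 to be strongly stretched beyond its normal length. It expected N3-C1 to be well developed but longer than in the product. The forecaster inferred one length for each of these bonds from that picture.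

The calculation speaks to each of these items in turn. The source of geometries and energies is the neural network potential OrbMol v2. Barriers count from the complex of the two partners, as gas-phase free energy (1 atm, 298 K, low modes treated after Grimme), save where noted.

The height of the step comes first. The step has a 41.5 kcal/mol barrier. The blind guess of 31.0 kcal/mol for the barrier lies 10.5 kcal/mol under the calculated value. The path was followed from a single initial conformer.

The geometry needs one convention. GFN2-xTB gave charges and Wiberg bond orders. The three reacting atoms stand with N3-C1-Cl2 at 178° at the saddle. The bond orders in this structure give N3-C1 with a bond order of 0.61 at the saddle point, C1-Cl2 with a bond order of 0.27 and N4-N3 with a bond order of 1.43. Of these three, N4-N3 is the bond that neither forms nor breaks as drawn.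

The lengths come next, one bond at a time. The breaking bond shows C1-Cl2 at 1.79 Å in the path's first minimum and a C1-Cl2 distance of 2.42 Å in the transition state. The forecast of 2.40 Å for C1-Cl2 is 0.02 Å shorter than the calculated value. The forming bond shows N3-C1 measuring 1.46 Å at the product end and an N3-C1 distance of 1.82 Å at the saddle. The forecast of 1.90 Å for N3-C1 is 0.08 Å longer than the calculated value. The potential aims to copy ωB97M-V in def2-TZVPD.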